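`CC(=O)[N-:5]/[N+:4](C)=[N:3]/C(F)F.CS[C:1]#[CH:2]`

What has to be made and broken between N3, N4, N5, C1 and C2 in `CC(=O)[N-:5]/[N+:4](C)=[N:3]/C(F)F.CS[C:1]#[CH:2]>>CS[C:1]1=[CH:2][N:3](C(F)F)[N:4](C)[N:5]1C(C)=O`?

The step drawn here, read from left to right, is a 1,3-dipolar cycloaddition of an azimine to an alkyne.

N3-C2 forms and N5-C1 forms, two new bonds, and no pair of bonded atoms comes apart. The double bond N3-N4 drops to a single bond, and the triple bond C2-C1 becomes a double bond.

Two molecules stand on the left. The azimine `CC(=O)[N-:5]/[N+:4](C)=[N:3]/C(F)F` is an open chain of three nitrogens: N5 bears the formal negative charge and an acetyl group, N4 bears the formal positive charge and a methyl group, and N3 bears a difluoromethyl group. In the alkyne `[CH:2]#[C:1]SC`, C1 carries a methylthio group through its sulfur, and C2 carries one hydrogen.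

One molecule stands on the right: `CS[C:1]1=[CH:2][N:3](C(F)F)[N:4](C)[N:5]1C(C)=O`, a neutral five-membered ring made up of C1, C2, N3, N4 and N5. Each of its three ring nitrogens is an uncharged atom with three single bonds.

The two levels differ in how the energy is computed, not in the structures: the geometries are those of B3LYP-D3(BJ)/def2-SVP; electronic energies in the gas phase are used throughout; by reaction energy is meant the difference between the separate, relaxed molecules of the two sides.

For this step the calculation gives a reaction energy of -65.9 kcal/mol at M06-2X/def2-TZVP and of -68.9 kcal/mol at ωB97M-V/def2-TZVP; that is a shift of -3.0 kcal/mol.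

Over 413 counted steps of this class, the same change of level shifts the reaction energy by -2.8 kcal/mol in the median, by -3.7 kcal/mol to -1.8 kcal/mol in eight of ten; this step is among those counted and lies inside that span.

Given a further step of the class, the estimate of the reaction energy at ωB97M-V/def2-TZVP is the value at M06-2X/def2-TZVP less 2.8 kcal/mol; 1.0 kcal/mol is the margin, as far as that span reaches from the median; such a margin covers the move from one level to the other and says nothing of the error left at the second.

On this step: -65.9 kcal/mol less 2.8 kcal/mol gives -68.7 kcal/mol; the value computed at ωB97M-V/def2-TZVP is -68.9 kcal/mol, a gap of 0.2 kcal/mol, inside the margin.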